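`[CH:1]#[N+:6][O-:2].COC(=O)[C:5]#[C:9]C(C)(C)C`

Take the ring of five reacting atoms at the saddle point, C1, N6, O2, C9 and C5, and read it off this reaction: `[CH:1]#[N+:6][O-:2].COC(=O)[C:5]#[C:9]C(C)(C)C>>COC(=O)[c:5]1[cH:1][n:6][o:2][c:9]1C(C)(C)C`. As drawn, from left to right, this step is a 1,3-dipolar cycloaddition of a nitrile oxide to an alkyne.

The nitrile oxide `[CH:1]#[N+:6][O-:2]` is a chain of three heavy atoms, C1, N6 and O2. C1 carries one hydrogen and no carbon group, and a triple bond joins it to N6. N6 has a formal positive charge, and O2, the other end of the chain, has a formal negative charge.

The alkyne `COC(=O)[C:5]#[C:9]C(C)(C)C` has a triple bond between C5 and C9, and neither carbon carries a hydrogen. C5 bears the methyl ester group, attached through its carbonyl carbon. C9 bears the tert-butyl group, attached through a carbon that holds three methyl groups. No atom of these two groups stands among the reacting atoms.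

Two bonds form. The new bond C1-C5 joins the carbon of the nitrile oxide to the alkyne carbon with the ester group. The new bond O2-C9 joins the oxygen of the nitrile oxide to the alkyne carbon with the tert-butyl group. With the product ring drawn in alternating bonds, C1-N6 drops from a triple to a double bond, and C5-C9 drops from a triple to a double bond.

The product `COC(=O)[c:5]1[cH:1][n:6][o:2][c:9]1C(C)(C)C` is an isoxazole, a new five-membered ring with no formal charge on N6 or O2. In it, C1 keeps its hydrogen.

Both barriers count from the separated molecules, at B3LYP-D3(BJ)/def2-SVP in the gas phase, with geometries and harmonic frequencies of that level; in this class two molecules meet at the saddle point. Zero-point energy is what a molecule's vibrations keep at absolute zero; a barrier takes in its change from starting point to saddle point. The barrier goes from 8.4 kcal/mol in electronic energy to 9.4 kcal/mol with zero-point energy: by +1.0 kcal/mol. In the 118 reactions counted for this class the median correction is +0.6 kcal/mol, four in five from +0.3 kcal/mol to +1.0 kcal/mol. A margin of 0.4 kcal/mol around the electronic barrier plus 0.6 kcal/mol took in at least four in five of these reactions: keep it for a further reaction. Here: 9.0 kcal/mol by the sum, 9.4 kcal/mol by the calculation: 0.4 kcal/mol apart, inside the margin.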